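`CC(C)/[CH:5]=[S+:7]/[O-:2].O=C[CH:4]=[CH2:1]`

The ring in which the bonds change holds five atoms: C5, S7 and O2 of the sulfine, C4 and C1 of the alkene. The reaction as drawn is `CC(C)/[CH:5]=[S+:7]/[O-:2].O=C[CH:4]=[CH2:1]>>CC(C)[C@H:5]1[S:7][O:2][CH2:1][C@@H:4]1C=O`. The step drawn here, read from left to right, is a 1,3-dipolar cycloaddition of a sulfine (a thiocarbonyl oxide) to an alkene.

Read round the ring, the sulfine brings a chain of three atoms. C5 carries a hydrogen and the isopropyl group and is doubly bonded to S7, and S7 is joined to O2. The chain bears a formal positive charge on S7 and a formal negative charge on O2. The alkene brings a unit of two atoms: C1 is a terminal methylene carbon, and C4 carries a hydrogen and the aldehyde group. Two bonds form, C5-C4 and O2-C1. These new bonds tie the two ends of the chain to the two alkene carbons, so a five-membered ring closes, with sulfur and oxygen as neighbours in it. C5-S7 drops to a single bond, and C4-C1 drops to a single bond. S7-O2 is drawn single on both sides, and the formal charges of the sulfine are gone in the drawn product. The isopropyl group stays on C5 and the aldehyde group stays on C4, both outside the ring. The drawn product has two stereocentres, C5 and C4, on neighbouring ring atoms. The transition state of this path is exo, with the aldehyde's carbonyl group s-trans to the reacting C4-C1 double bond.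

Three questions stay open. Where along the stretch in which the bonds change does the transition state lie? Do C5-C4 and O2-C1 change together or one after the other? And how high is the barrier?

To follow the path, the two new bonds are the ones to watch, each by its length and its bond order. Energies are given in electronic energy at B3LYP-D3(BJ)/def2-SVP in the gas phase, unless something else is named, and a barrier is counted from the complex of the two partners. Also, the bond orders are of Wiberg's kind, in the IAO basis.

Near the start of the stretch, the atom pairs to look at are C5 with C4 and O2 with C1. 1% into the stretch of the path in which the bonds change, the electronic energy at B3LYP-D3(BJ)/def2-SVP in the gas phase stands at 2.6 kcal/mol above the complex of the two partners; C5-C4 is 2.86 Å long (bond order 0.04), O2-C1 is 2.57 Å long (0.08).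

The next place to look at is the transition state. The transition state comes at 50% of the stretch of the path in which the bonds change, and judged by how far the bond changes have come, the transition state is early. The calculation places at this saddle point a barrier in electronic energy above the complex of the two partners at B3LYP-D3(BJ)/def2-SVP in the gas phase that comes to 12.3 kcal/mol. For the same saddle point there is also a barrier in electronic energy above the complex of the two partners at ωB97M-V/def2-TZVP//B3LYP-D3(BJ)/def2-SVP in the gas phase that comes to 20.9 kcal/mol.

The question of the two new bonds comes next. The path runs in one stage. C5-C4 reaches half of its change at 63% of the stretch of the path in which the bonds change, and O2-C1 reaches half of its change at 53% of that stretch.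

The closing point of the stretch again shows the atom pairs of the new bonds. 100% into the stretch of the path in which the bonds change, the electronic energy at B3LYP-D3(BJ)/def2-SVP in the gas phase stands at 22.3 kcal/mol below the complex of the two partners; C5-C4 is 1.71 Å long (bond order 0.90), O2-C1 is 1.44 Å long (0.95). The point at 100% of that stretch is not the path's end: its energy stands 9.6 kcal/mol above the minimum at the product end of the path. The step as a whole has a -31.9 kcal/mol reaction energy in electronic energy between the minima at the two ends of the path at B3LYP-D3(BJ)/def2-SVP in the gas phase. The def2-SVP basis is too small for the bonds of oxidised sulfur. This step's reaction energy is better taken from ωB97M-V/def2-TZVP, which on the same geometries gives -27.0 kcal/mol.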